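I start with the bonds at stake in `C[C:1](C)(c1cccc([N+](=O)[O-])c1)[C:4](=[O:6])[N-:7][Br:8]>>C[C:1](C)(c1cccc([N+](=O)[O-])c1)[N:7]=[C:4]=[O:6].[Br-:8]`. C1-N7 forms. C1-C4 breaks. N7-Br8 breaks. C4-N7 rises to a double bond. So C1 moves from C4 onto N7, carrying its two methyl groups and its nitro-bearing ring with it. Br8 leaves as bromide, and the negative charge drawn on N7 ends up on Br8. C4 stays bonded to O6. The step drawn here, read from left to right, is a Hofmann rearrangement of an N-haloamide anion to an isocyanate and a halide ion.

That settles the drawing. Now the open questions. How high is the saddle point between the two sides? From which point do I count that height? How does the height change with the level of theory? Where does the step end in energy?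

I fix my terms before I touch an energy: energies are given in electronic energy at ωB97M-V/def2-TZVP//B3LYP-D3(BJ)/ma-def2-SVP (with p functions on hydrogen) in a conductor-like polarizable continuum model of water and a barrier is counted from the reactant at its lowest located minimum, unless something else is named; the geometries were optimised in that medium too. For the height of the saddle point I take a 21.8 kcal/mol barrier in electronic energy above the reactant at its lowest located minimum at ωB97M-V/def2-TZVP//B3LYP-D3(BJ)/ma-def2-SVP (with p functions on hydrogen) in a conductor-like polarizable continuum model of water.

Now the zero. The left side holds a single anion, so I have one species to count from. The minimum at the reactant end of the path is a starting point of its own. From there I write down a 21.1 kcal/mol barrier in electronic energy above the minimum at the reactant end of the path at ωB97M-V/def2-TZVP//B3LYP-D3(BJ)/ma-def2-SVP (with p functions on hydrogen) in a conductor-like polarizable continuum model of water.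

Next I turn to the level of theory. On the geometries optimised at B3LYP-D3(BJ)/ma-def2-SVP (with p functions on hydrogen), the saddle point's and those of the minima on both sides, the barrier in electronic energy above the reactant at its lowest located minimum in a conductor-like polarizable continuum model of water comes to 15.5 kcal/mol at B3LYP-D3(BJ)/ma-def2-SVP (with p functions on hydrogen), 14.0 kcal/mol at B3LYP-D3(BJ)/def2-TZVP, 21.0 kcal/mol at ωB97X-D/def2-TZVP and 21.8 kcal/mol at ωB97M-V/def2-TZVP.

One question remains: where does the step lead? The right side holds `C[C:1](C)([N:7]=[C:4]=[O:6])c1cccc([N+](=O)[O-])c1` beside `[Br-]`. C1 now sits on N7, C4 sits between N7 and O6, and the bromide is free.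

The step has a reaction energy that comes to -45.6 kcal/mol in electronic energy between the minima at the two ends of the path at B3LYP-D3(BJ)/ma-def2-SVP (with p functions on hydrogen) in a conductor-like polarizable continuum model of water. It also has a reaction energy that comes to -43.0 kcal/mol in electronic energy between the minima at the two ends of the path at ωB97M-V/def2-TZVP//B3LYP-D3(BJ)/ma-def2-SVP (with p functions on hydrogen) in a conductor-like polarizable continuum model of water.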